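`COc1ccc([CH:4]=[N+:8]=[N-:1])cc1.Cl[C:5]#[CH:6]>>COc1ccc([C@@H:4]2[N:8]=[N:1][C:5](Cl)=[CH:6]2)cc1`

`COc1ccc([CH:4]=[N+:8]=[N-:1])cc1.C[C:5]#[CH:6]>>COc1ccc([C@H:4]2[N:8]=[N:1][C:5](C)=[CH:6]2)cc1`

The two reactions shown share their class: either one, taken from left to right as drawn, is a 1,3-dipolar cycloaddition of a diazo compound to an alkyne.

Same starting point in both, and worth noting for later: the left-hand side holds the same diazo compound, with a para-methoxyphenyl ring and a hydrogen on C4. C4 is double-bonded to N8, N8 is double-bonded to N1, N8 carries the formal plus charge and N1 the formal minus. Its partner on the left is a terminal alkyne, C5 triple-bonded to C6, with hydrogen on C6. The right-hand side of each reaction is one molecule: a five-membered ring of C4, N8, N1, C5 and C6, with no formal charges. Two bonds form, the same two in both members: C4-C6 and N1-C5. C4-N8 drops to a single bond, and C6-C5 drops from a triple to a double bond. No bond between these atoms is gone outright. One group is changed, the one on C5: chlorine in the chloro member, methyl in the methyl member. On the left-hand side it sits on the alkyne carbon C5; on the right-hand side, on the ring carbon C5. Either way it stands directly on an atom whose bonds change, with C6 next door.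

Right-hand side less left-hand side, taken between the separate, relaxed molecules of the two sides: that is either member's reaction energy; neither the kind of energy nor the level changes: each number is an electronic reaction energy at B3LYP-D3(BJ)/def2-SVP; a difference of 1.0 kcal/mol or less is too close to call; above that, the lower reaction energy is the more negative or less positive one; structures are not part of the comparison: reactants and products are the gas-phase ones in both media.

The reaction energies in the gas phase are -54.5 kcal/mol (the chloro member) and -49.3 kcal/mol (the methyl member): the chloro member is lower in reaction energy by 5.2 kcal/mol.

The chloro member's reaction energy in a conductor-like polarizable continuum model of toluene amounts to -55.3 kcal/mol, the methyl member's to -49.7 kcal/mol; the two differ by 5.6 kcal/mol, with the chloro member the lower.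

Run the methyl member's reaction forwards and the chloro member's backwards, on paper: the energy of that exchange is the methyl member's reaction energy less the chloro member's.

On going from the gas phase to the conductor-like model of toluene the reaction energy of the chloro member shifts by -0.8 kcal/mol, the one of the methyl member by -0.4 kcal/mol; that takes the difference from +5.2 kcal/mol to +5.6 kcal/mol: a change of 0.4 kcal/mol.

For 329 pairs from 315 reactions of the class, the median sizes are 0.5 kcal/mol for the shift of a reaction energy and 0.3 kcal/mol for the change of a difference; in eight pairs out of ten the change stays at 0.8 kcal/mol or less; of 261 pairs with a lower member in the gas phase, that member is still the lower in the conductor-like model of toluene in 241, the other one in none, and the call is too close in 20; this pair is part of that count.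

For a pair of the class that was not counted, the difference in the gas phase serves as the estimate in the conductor-like model of toluene, to within 0.8 kcal/mol eight times out of ten; of the 261 ranked pairs the ranking survives in 241; the 0.3 kcal/mol of a difference compares with 0.5 kcal/mol for a reaction energy on its own: larger, though not double; agreement between the two settings is counted; the accuracy of the continuum model is a separate matter.

In this pair the difference changes by 0.4 kcal/mol, within the rule's 0.8 kcal/mol; and the chloro member keeps the lower reaction energy from the gas phase to the conductor-like model of toluene.

How often such an estimate holds was counted on some computed cases of the class; for further cases it may hold less often.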